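The question: for the step `C1CC1[N+:4](=[CH2:6])[O-:7].C[C:2](C)=[CH:5]C(F)(F)F>>C[C:2]1(C)[O:7][N:4](C2CC2)[CH2:6][C@H:5]1C(F)(F)F`, how high is the barrier, how long are the two forming bonds at the transition state, and what does that transition state look like?

The forecaster could see the structures, the bonds that change, the level, the medium and what was asked; it could see no number of the calculation. As drawn, from left to right, this step is a 1,3-dipolar cycloaddition of a nitrone to an alkene. Partner A is `[CH2:6]=[N+:4]([O-:7])C1CC1`, which bears N4, C6 and O7, and partner B is `C[C:2](C)=[CH:5]C(F)(F)F`, which bears C2 and C5.

The drawing of partner A puts a cyclopropyl ring on N4, a double bond from N4 to the methylene carbon C6 and a single bond from N4 to O7, with a formal positive charge on N4 and a formal negative charge on O7. In partner B, C2 carries two methyl groups and is double-bonded to C5, which carries one hydrogen and the trifluoromethyl group. Two bonds form: C6-C5 and O7-C2. They join the molecules through C6 and O7, so a ring of five atoms closes, made of C2, C5, C6, N4 and O7. In the drawn product C6-N4 drops to a single bond and C5-C2 drops to a single bond. The cyclopropyl ring, the two methyl groups and the trifluoromethyl group stay on the atoms that bore them.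

Now the forecast, item by item. The forecaster reasoned that C6 would reach C5 with ease because C5 carried fewer substituents and the trifluoromethyl group would lower the alkene's orbital energy there. It reasoned that O7-C2 would lag because of the two methyl groups on C2 and because, as it mistakenly supposed, oxygen would be the less nucleophilic terminus, when in a nitrone oxygen is in fact the more nucleophilic one. It expected C6-C5 to be the shorter contact at the transition state and O7-C2 to be appreciably longer. The forecaster pictured one bond ahead of the other and concluded that the transition state would be central. The forecaster expected the barrier to be raised by the two methyl groups on C2, by the trifluoromethyl group and by the cyclopropyl group on N4. It expected the loss of entropy to add a further penalty, since the barrier would be counted from separated molecules.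

Now the calculation, beginning with the geometry. The optimised saddle point has a C6-C5 distance of 2.13 Å at the transition state. The forecast of 2.15 Å for C6-C5 is 0.02 Å longer than the calculated value and counts as a hit. Next comes a C6-C5 distance of 1.55 Å at the product end of the path. For the carbon-oxygen contact the saddle point shows an O7-C2 distance of 2.10 Å at the transition state. As to this second contact, the forecast of 2.45 Å for O7-C2 is 0.35 Å longer than the calculated value. The same path ends with an O7-C2 distance of 1.45 Å at the product end of the path.

How far have the bonds come at the saddle point? The charges are IAO charges and the bond orders are of Wiberg's kind, in the IAO basis, at B3LYP-D3(BJ)/def2-SVP. The two new contacts stand at C6-C5 with a bond order of 0.42 at the transition state and O7-C2 with a bond order of 0.35. Within the two partners the structure shows C6-N4 with a bond order of 1.36, C5-C2 with a bond order of 1.40 and N4-O7 with a bond order of 1.20. C6-C5 has made 43% of its change in bond order, and O7-C2 has made 38% of its change in bond order. The two forming bonds have made 40% of their change in bond order on average, with a synchronicity of 0.94 at the transition state. The path has a single stage. On the look of the saddle point, the blind forecast that the transition state would be central holds: this is a central transition state.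

The frontier orbitals of the two molecules come next. Partner A has the HOMO of partner A at -6.1 eV at B3LYP-D3(BJ)/def2-SVP and the LUMO of partner A at -0.7 eV at B3LYP-D3(BJ)/def2-SVP. Partner B has the HOMO of partner B at -7.5 eV at B3LYP-D3(BJ)/def2-SVP and the LUMO of partner B at -0.6 eV at B3LYP-D3(BJ)/def2-SVP. Set side by side, the gap from the HOMO of partner B to the LUMO of partner A at B3LYP-D3(BJ)/def2-SVP, 6.7 eV, is larger than the gap from the HOMO of partner A to the LUMO of partner B at B3LYP-D3(BJ)/def2-SVP, 5.6 eV.

The energies remain. Unless the sentence names something else, read every energy as free energy (harmonic, 1 M) at ωB97M-V/def2-TZVP on geometries from B3LYP-D3(BJ)/def2-SVP in the gas phase and every barrier as measured from the separated molecules. In the calculation the step as a whole comes to a reaction energy of -20.2 kcal/mol at ωB97M-V/def2-TZVP//B3LYP-D3(BJ)/def2-SVP in the gas phase, in free energy (harmonic, 1 M), between the separate, relaxed molecules of the two sides. With toluene as the medium, the barrier, counted from the separated molecules, rises by 2.1 kcal/mol on the way from the gas phase into the SMD (solvation model based on density) continuum model of toluene, at B3LYP-D3(BJ)/def2-SVP, in electronic energy. With acetonitrile as the medium, the barrier, counted from the separated molecules, rises by 2.9 kcal/mol on the way from the gas phase into the SMD (solvation model based on density) continuum model of acetonitrile, at B3LYP-D3(BJ)/def2-SVP, in electronic energy.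

The height of the barrier in the gas phase comes last. Keeping the structures of the saddle point and of the minima on both sides as B3LYP-D3(BJ)/def2-SVP gave them, the barrier in free energy (harmonic, 1 M) above the separated molecules in the gas phase is 17.6 kcal/mol at B3LYP-D3(BJ)/def2-SVP, 19.4 kcal/mol at M06-2X/6-31G(d), 24.9 kcal/mol at M06-2X/def2-TZVP, 23.5 kcal/mol at ωB97X-D/6-311+G(d,p) and 23.7 kcal/mol at ωB97M-V/def2-TZVP. The blind forecast of 27.0 kcal/mol for the barrier in free energy (harmonic, 1 M) above the separated molecules at ωB97M-V/def2-TZVP//B3LYP-D3(BJ)/def2-SVP in the gas phase lies 3.3 kcal/mol over the calculated value.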